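`O=C1CC[N+:8](=[CH2:3])[N-:2]1.COC(=O)[CH:9]=[CH2:5]`

Both reactions start from the same cyclic molecule, `O=C1CC[N+:8](=[CH2:3])[N-:2]1`. N8 carries the formal positive charge and a double bond to the methylene carbon C3; N2, its neighbour in the ring, carries the formal negative charge. An alkene adds across these two ends, with its methylene carbon C5 going to C3 and its substituted carbon C9 going to N2. For the methoxycarbonyl member the reaction is drawn as `O=C1CC[N+:8](=[CH2:3])[N-:2]1.COC(=O)[CH:9]=[CH2:5]>>COC(=O)[C@H:9]1[N:2]2C(=O)CC[N:8]2[CH2:3][CH2:5]1`. Two bonds form in this step, C3-C5 and N2-C9, while C3-N8 drops to a single bond and C5-C9 drops to a single bond. The methyl member involves the same atoms. Only the alkene differs: `[CH2:5]=[CH:9]C(=O)OC` in the methoxycarbonyl member, `[CH2:5]=[CH:9]C` in the methyl member. The varied group stands on C9, an atom that gains a bond in the step.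

Three questions are open. How high is the barrier with each group? Which of the two new bonds has come further at the transition state? What charge do the reacting atoms carry there?

The setting, unless another is named: electronic energy, ωB97M-V/def2-TZVP//B3LYP-D3(BJ)/def2-SVP, the gas phase, with a barrier measured from the separated molecules. In the calculation, from the methyl member to the methoxycarbonyl member the barrier in electronic energy above the separated molecules at ωB97M-V/def2-TZVP//B3LYP-D3(BJ)/def2-SVP in the gas phase goes down by 7.4 kcal/mol, from 10.1 kcal/mol to 2.7 kcal/mol.

Now the transition states. That of the methoxycarbonyl member is endo and s-cis, and that of the methyl member is endo. The charges are IAO charges and the bond orders are of Wiberg's kind, in the IAO basis, at B3LYP-D3(BJ)/def2-SVP. Along the path, the transition state is early in both members. Side by side, the two members are about the same in the mean share of their change in bond order that the two forming bonds have made and the charge on C3, all at the transition state.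

The bonds come next, one at a time. N2-C9 ends on the carbon with the varied group, and C3-C5 ends on the methylene carbon of the alkene. At the transition state of the methoxycarbonyl member, N2-C9 is less advanced than C3-C5. How evenly do the two bonds change in each member? The synchronicity at the transition state of the methoxycarbonyl member, 0.63, is smaller than that at the transition state of the methyl member, 0.77.

At the product end, the reaction energy in electronic energy between the separate, relaxed molecules of the two sides at ωB97M-V/def2-TZVP//B3LYP-D3(BJ)/def2-SVP in the gas phase for the methyl member, -46.7 kcal/mol, is lower than that for the methoxycarbonyl member, -43.9 kcal/mol. At the level of the geometries, the barrier in electronic energy above the separated molecules at B3LYP-D3(BJ)/def2-SVP in the gas phase for the methoxycarbonyl member, -4.0 kcal/mol, is lower than that for the methyl member, 4.7 kcal/mol.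

What remains is the charge on the reacting atoms. C9 carries the varied group, and there the charge on C9 at the transition state of the methyl member, -0.07 e, is more positive than that at the transition state of the methoxycarbonyl member, -0.17 e. On N2, the atom that bonds to C9, the charge on N2 at the transition state of the methoxycarbonyl member, -0.28 e, is more positive than that at the transition state of the methyl member, -0.31 e. At C5, the methylene carbon of the alkene, the charge on C5 at the transition state of the methoxycarbonyl member, -0.27 e, is more positive than that at the transition state of the methyl member, -0.32 e. Does the charge on C5 go along with the barrier here?

In this pair the lower barrier in electronic energy above the separated molecules at ωB97M-V/def2-TZVP//B3LYP-D3(BJ)/def2-SVP in the gas phase goes with the less negative charge on C5 at the transition state.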